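Which bonds are made and broken in the step `C[C:9]1([OH:5])C(O[CH:2]=[O:4])C[CH2:3]1>>C[C:9](C1C[CH2:3][CH:2]([OH:4])O1)=[O:5]`, and what barrier does the calculation give for it?

What changes in this step is this: a carbon-carbon bond forms, a hydrogen-oxygen bond forms, a carbon-carbon bond breaks, a hydrogen-oxygen bond breaks, a carbon-oxygen single bond becomes a double bond and a carbon-oxygen double bond becomes a single bond; the class of this step holds steps that start from one molecule, taken from two public data sets and computed anew, that share one pattern of such changes with it. In the steps of one class the same bonds change and the same ones share an atom; the members have at most 10 non-hydrogen atoms.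

C2-C3 and O4-H5 have to be made; C3-C9 and O5-H5 have to be broken. The reactant is a cyclobutane, a four-membered carbon ring in which C9 and C3 are neighbours. C9 bears a methyl group and the hydroxyl group O5-H5. Its other ring neighbour, an unlabelled methine carbon, bears the ester oxygen of a formate group; that oxygen leads to C2, which carries one hydrogen and the carbonyl oxygen O4. C3 is a methylene carbon bonded to C9 and to a further methylene carbon, which completes the ring at the ester-bearing carbon. C9-O5 rises to a double bond and C2-O4 drops to a single bond. At the saddle point the reacting atoms C2, C3, C9, O5, H5 and O4 form a ring of six atoms. The product holds a new five-membered ring of four carbons and one oxygen, closed by C2-C3; C2 now bears the hydroxyl group O4-H5, and the ring carbon that held the ester oxygen bears an acetyl group with C9 as its carbonyl carbon.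

The geometries come from B3LYP-D3(BJ)/def2-SVP; the barriers, electronic energies in the gas phase, count from the minimum at the reactant end of the path. 62.5 kcal/mol at B3LYP-D3(BJ)/def2-SVP, 68.0 kcal/mol at ωB97M-V/def2-TZVP: this step's barrier moves by +5.5 kcal/mol between the two. Eight of ten of the 178 steps of its class computed alike show a move between +1.9 kcal/mol and +7.0 kcal/mol, with a median of +4.3 kcal/mol: this step lies inside that span. What to allow for on a next step of this class computed alike: 2.7 kcal/mol around the barrier at B3LYP-D3(BJ)/def2-SVP with the class's median added, as in eight of ten or more of these steps. Taken as it is, this step's barrier at B3LYP-D3(BJ)/def2-SVP misses the one at ωB97M-V/def2-TZVP by 5.5 kcal/mol; once the median is added the distance is 1.2 kcal/mol (the sum: 66.8 kcal/mol): within the allowance. This step is one of the 178 steps counted.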